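Two molecules, one drawn change: `COc1cc[n:5]cc1.COC(=O)[CH2:6][Br:9]>>COC(=O)[CH2:6][n+:5]1ccc(OC)cc1.[Br-:9]`. The forecaster's first thought would be a ring nitrogen coming in at a carbon and pushing bromide out in one displacement. Before I follow that thought, I fix the names. As drawn, from left to right, this step is a Menshutkin-type alkylation of an azine at nitrogen by an alkyl halide. Partner A is `COc1cc[n:5]cc1`, which bears N5, and partner B is `COC(=O)[CH2:6][Br:9]`, which bears C6 and Br9. Partner A has a six-membered ring, and a methoxy group stands opposite the ring nitrogen. Partner B has a methyl ester, and its methylene carbon carries the bromine. The ring nitrogen is N5. The methylene carbon is C6, and the bromine is Br9. Two bonds change. N5-C6 forms. C6-Br9 breaks. That much I can read off the page, and I take it as settled.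

Now the reasoning from the structures alone, starting with the carbon. The forecaster reasoned that the ester group next to C6 should ease the step. It reasoned that this group would spread the partial negative charge that builds at the transition state. The forecaster judged that a primary carbon should be easy to approach. Next, the nucleophile. The methoxy group was thought to push electron density into the ring. That should make N5 a better nucleophile than the nitrogen of the plain ring. Both effects should put the barrier under that of an unactivated alkyl bromide with an ordinary amine. The forecaster concluded with one figure for the barrier above the complex.

Then the shape of the transition state. The forecaster pictured C6-Br9 stretched and substantially broken at that point. It thought that N5-C6 would still be long and only partly formed. It reasoned that a charge-separated product should shift the transition state toward the product side. The forecaster concluded that the transition state would be central.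

I have my plan now. Geometry comes first, then bond orders, then energy. One item at a time, and I commit to each before I move on.

Now the calculation. The path has a single stage. The saddle point carries a single imaginary frequency of 445i cm-1. Its motion is shared out like this: N5-C6 makes up 52% of the stretching of the two forming and breaking bonds in the imaginary mode, and C6-Br9 makes up 48% of the stretching of the two forming and breaking bonds in the imaginary mode. That settles the mode. On to the lengths.

The breaking bond starts from a C6-Br9 distance of 1.98 Å at the reactant end of the path. The optimised structure then has a C6-Br9 distance of 2.39 Å at the transition state. The forecast of 2.42 Å for C6-Br9 was 0.03 Å too long, which counts as a hit.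

Now the other bond. The forming bond has an N5-C6 distance of 1.47 Å at the product end of the path to aim at, and the optimised structure stands at an N5-C6 distance of 2.15 Å at the transition state. The forecast of 2.08 Å for N5-C6 was 0.07 Å too short, which counts as a hit. Nitrogen, carbon and bromine make an angle N5-C6-Br9 of 178° at the transition state. The geometry is done.

Distances are one measure. Next I want bond orders. The bond orders are of Wiberg's kind, in the IAO basis, at B3LYP-D3(BJ)/ma-def2-SVP (with p functions on hydrogen). The optimised structure has an N5-C6 bond order of 0.31 at the transition state and a C6-Br9 bond order of 0.53. I convert those into progress. N5-C6 has covered 31% of the way to its product bond order, and C6-Br9 has covered 45% of the way to its product bond order. On average the two forming and breaking bonds stand at 38% of their change in bond order. The blind forecast that the transition state would be central does not hold: the transition state is early.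

Energy remains, and I need its terms fixed. Unless something else is named, an energy here is an electronic energy with zero-point energy at ωB97M-V/def2-TZVP on geometries from B3LYP-D3(BJ)/ma-def2-SVP (with p functions on hydrogen) in a conductor-like polarizable continuum model of acetonitrile, and a barrier is counted from the complex of the two partners; the geometries were optimised in that medium too. I begin with the frontier orbitals of the two partners. The gap from the HOMO of partner B to the LUMO of partner A at B3LYP-D3(BJ)/ma-def2-SVP (with p functions on hydrogen), 7.1 eV, is larger than the gap from the HOMO of partner A to the LUMO of partner B at B3LYP-D3(BJ)/ma-def2-SVP (with p functions on hydrogen), 5.4 eV. That gives me the orbital picture, and I leave it there. Now the cost of shape against the return from contact. The 0.5 kcal/mol of electronic energy to distort partner A, the 18.0 kcal/mol of electronic energy to distort partner B and the electronic interaction energy of -12.9 kcal/mol between them add up to the barrier of 5.6 kcal/mol in electronic energy above the separated molecules at B3LYP-D3(BJ)/ma-def2-SVP (with p functions on hydrogen) in a conductor-like polarizable continuum model of acetonitrile. One barrier is still open, and it is the one I care about most. The calculation ends at a barrier of 15.7 kcal/mol in electronic energy with zero-point energy above the complex of the two partners at ωB97M-V/def2-TZVP//B3LYP-D3(BJ)/ma-def2-SVP (with p functions on hydrogen) in a conductor-like polarizable continuum model of acetonitrile. The blind forecast of 14.0 kcal/mol for the barrier in electronic energy with zero-point energy above the complex of the two partners at ωB97M-V/def2-TZVP//B3LYP-D3(BJ)/ma-def2-SVP (with p functions on hydrogen) in a conductor-like polarizable continuum model of acetonitrile was 1.7 kcal/mol too low, which counts as a hit.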